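`[CH:6]#[N+:5][S-:8].Cc1cccc(/[CH:4]=[N:2]/C)c1`

Look at the two bonds you have to make, C6-N2 and S8-C4, in `[CH:6]#[N+:5][S-:8].Cc1cccc(/[CH:4]=[N:2]/C)c1>>Cc1cccc([C@@H:4]2[S:8][N:5]=[CH:6][N:2]2C)c1`. As drawn, from left to right, this step is a 1,3-dipolar cycloaddition of a nitrile sulfide to an imine. Take the left-hand molecule, `[CH:6]#[N+:5][S-:8]`. It is a chain of three heavy atoms: C6 carries a hydrogen and a triple bond to N5, and N5 is bonded to S8. The formal charges are drawn as plus on N5 and minus on S8. Now take the other molecule, `Cc1cccc(/[CH:4]=[N:2]/C)c1`. N2 bears a methyl group and a double bond to C4, and C4 bears a hydrogen and a benzene ring with a methyl group of its own. You can now join the ends. C6 goes to N2 and S8 goes to C4, so N5 stays in the middle of the chain and the two ends close on the pair of atoms in the double bond. Read the right-hand side and you see what that does to the old bonds. N2-C4 drops to a single bond. C6-N5, drawn triple on the left, is drawn double on the right. The formal charges are gone on that side. The ring in the product has five members: one sulfur, two nitrogens and two carbons.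

Now you can walk the path. Note that energies are given in electronic energy at B3LYP-D3(BJ)/def2-SVP in the gas phase, unless something else is named, and a barrier is counted from the complex of the two partners. Note also that the bond orders are of Wiberg's kind, in the IAO basis. Keep your eye on C6-N2 and on S8-C4 from here on. 1% into the stretch of the path in which the bonds change, the electronic energy at B3LYP-D3(BJ)/def2-SVP in the gas phase stands at 4.1 kcal/mol above the complex of the two partners; C6-N2 is 2.47 Å long (bond order 0.08), S8-C4 is 3.12 Å long (0.05). Where does the transition state lie? The transition state comes at 14% of the stretch of the path in which the bonds change. How high is it? Here the calculation gives a barrier of 6.5 kcal/mol in electronic energy above the complex of the two partners at B3LYP-D3(BJ)/def2-SVP in the gas phase. Beside that stands a barrier of 9.8 kcal/mol in electronic energy above the complex of the two partners at ωB97M-V/def2-TZVP//B3LYP-D3(BJ)/def2-SVP in the gas phase. How far have the bond changes come at that point? Judged by how far the bond changes have come at the transition state, 19% on average (under 40% early, over 60% late), the transition state is early; the per cent of the stretch says where it lies on the way, which is another measure. Do the two new bonds change together or one after the other? Along the path C6-N2 changes before S8-C4. The path runs in one stage. Go back to the atoms C6 and N2, then S8 and C4, and read their distances again. 50% into the stretch of the path in which the bonds change, the electronic energy at B3LYP-D3(BJ)/def2-SVP in the gas phase stands at 13.3 kcal/mol below the complex of the two partners; C6-N2 is 1.46 Å long (bond order 0.95), S8-C4 is 2.51 Å long (0.51). The point at 50% of that stretch is not the path's end: its energy stands 21.7 kcal/mol above the minimum at the product end of the path. In the calculation the step has a reaction energy of -35.0 kcal/mol in electronic energy between the minima at the two ends of the path at B3LYP-D3(BJ)/def2-SVP in the gas phase.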